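Start with the groups that sit on the reacting atoms in `Clc1ccc([N:1]=[N+:3]=[N-:7])cc1.C[C:6]#[C:4]Br>>C[c:6]1[n:1](-c2ccc(Cl)cc2)[n:3][n:7][c:4]1Br`. As drawn, from left to right, this step is a 1,3-dipolar cycloaddition of an azide to an alkyne. What do you have on the left? One molecule is `[N-:7]=[N+:3]=[N:1]c1ccc(Cl)cc1`, a benzene ring with a chlorine atom on one carbon and the azide chain on the carbon opposite. N1 is the azide nitrogen attached to that ring, N3 is the central nitrogen with its formal positive charge, and N7 is the terminal nitrogen with its formal negative charge. N7 carries no substituent at all, only its bond to N3. The other molecule is `C[C:6]#[C:4]Br`, an alkyne with its triple bond between C6 and C4. C6 carries a methyl group, and C4 carries a bromine atom. And on the right? The product `C[c:6]1[c:4](Br)[n:7][n:3][n:1]1-c1ccc(Cl)cc1` is one molecule, built on a five-membered ring of three nitrogens and two carbons. Which bonds are new? Two: N1-C6 forms, and N7-C4 forms. Which bonds are gone? None breaks as drawn. C6-C4, triple in the alkyne, is now a ring bond. N3-N7, double in the azide, is a ring bond as well, and the formal charges on N3 and N7 are gone from the drawing.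

Reaction energies are differences between the separate, relaxed molecules of the two sides; only the level of the energy changes: the geometries are those of B3LYP-D3(BJ)/def2-SVP; the energies are electronic, in the gas phase. This step's reaction energy is -72.3 kcal/mol at B3LYP-D3(BJ)/def2-SVP and -65.8 kcal/mol at B3LYP-D3(BJ)/def2-TZVP; the shift is +6.5 kcal/mol. Among the 427 steps counted for this class, the median shift is +8.2 kcal/mol, with eight of ten between +7.1 kcal/mol and +9.3 kcal/mol; among those counted, this step lies under that span. Given a further step of the class, the estimate of the reaction energy at B3LYP-D3(BJ)/def2-TZVP is the value at B3LYP-D3(BJ)/def2-SVP plus 8.2 kcal/mol, allowing 1.1 kcal/mol, that span's farthest reach from its median; the margin is on the shift between the two levels alone, not on how accurate either level is. On this step: -72.3 kcal/mol plus 8.2 kcal/mol gives -64.1 kcal/mol, against -65.8 kcal/mol at B3LYP-D3(BJ)/def2-TZVP, a gap of 1.7 kcal/mol, outside the margin.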